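How much of the new ring exists at the saddle point of this step? The step as drawn is `FC(F)(F)[C:6]#[N+:5][S-:7].C1C[C:8](=[O:1])CCO1>>FC(F)(F)[C:6]1=[N:5][S:7][O:1][C:8]12CCOCC2`. As drawn, from left to right, this step is a 1,3-dipolar cycloaddition of a nitrile sulfide to a carbonyl group. This way round is computed here as a rival to the other one; whether partners of these two kinds take it in an experiment is not said here. Here, partner A is `FC(F)(F)[C:6]#[N+:5][S-:7]`, which bears N5, C6 and S7, and partner B is `[O:1]=[C:8]1CCOCC1`, which bears O1 and C8.

In partner A, C6 carries the trifluoromethyl group and a triple bond to N5, with a formal plus charge on N5 and a formal minus charge on S7. The ring of partner B has six members, one of them an oxygen. C8 is its carbonyl carbon, with a methylene group on each side. Two bonds form, C6-C8 and S7-O1. The product holds a new five-membered ring, joined in spiro fashion to the six-membered one. C6-N5 goes from a triple to a double bond, and C8-O1 drops to a single bond.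

How long are the new bonds at the saddle point, and how far has each come? The optimised structure has lengths of 2.03 Å for C6-C8 and 2.46 Å for S7-O1 at the transition state, against a C6-C8 distance of 1.54 Å at the product end of the path and an S7-O1 distance of 1.71 Å. The bond orders are of Wiberg's kind, in the IAO basis and the charges are IAO charges, at B3LYP-D3(BJ)/def2-SVP. In these terms, the bond order of C6-C8 at the transition state, 0.40, is larger than that of S7-O1, 0.25. For the two multiple bonds, the calculation has C6-N5 with a bond order of 2.01 at the transition state and C8-O1 with a bond order of 1.50. Measured along the way, C6-C8 has covered 42% of the way to its product bond order, and S7-O1 has covered 29% of the way to its product bond order.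

Do the bonds change in one stage, and where between reactants and product does the saddle point lie? This is an early transition state, and along the path the bonds change in one stage.

Which partner gives electrons on the way to this structure? Among the frontier orbitals, the gap from the HOMO of partner B to the LUMO of partner A at B3LYP-D3(BJ)/def2-SVP, 5.1 eV, is smaller than the gap from the HOMO of partner A to the LUMO of partner B at B3LYP-D3(BJ)/def2-SVP, 6.2 eV. At the saddle point itself, partner A has given up 0.16 e of charge at the transition state, and partner B has taken up 0.16 e of charge at the transition state. The sulfur end carries a charge of -0.03 e on S7 at the reactant end of the path and a charge of 0.31 e on S7 at the transition state.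

How high is the climb to this point, and where does the step end? What follows is electronic energy at ωB97M-V/def2-TZVP on geometries from B3LYP-D3(BJ)/def2-SVP in the gas phase wherever nothing else is named, with each barrier counted from the separated molecules. The climb comes out as a barrier in electronic energy above the separated molecules at ωB97M-V/def2-TZVP//B3LYP-D3(BJ)/def2-SVP in the gas phase that comes to 16.1 kcal/mol. The step ends with a reaction energy in electronic energy between the separate, relaxed molecules of the two sides at ωB97M-V/def2-TZVP//B3LYP-D3(BJ)/def2-SVP in the gas phase that comes to -35.6 kcal/mol.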